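Which bonds change between the two structures of this step, and what stands on the reacting atoms? The left side, `C/[N:6]=[C:3](\C)[O:4][C:5](=O)c1ccc(C#N)cc1`, has one methyl group on N6 and another on C3, and the right side is `C[N:6]([C:3](C)=[O:4])[C:5](=O)c1ccc(C#N)cc1`. As drawn, from left to right, this step is a Mumm rearrangement. In the reactant, N6 is doubly bonded to C3, and C3 is singly bonded to O4, which links it to the acyl carbon C5. C5 bears a carbonyl oxygen and a benzene ring, and that ring carries a cyano group para to C5. The reacting atoms run as a chain, N6, C3, O4, C5, with N6 and C5 separated by C3 and O4. The N6-C5 bond forms and the O4-C5 bond breaks, and C5 passes from O4 to N6 with its carbonyl oxygen and its ring. The C3-O4 bond rises to a double bond, and the C3-N6 bond drops to a single bond. In the product, N6 has three single bonds, to its methyl group, to C3 and to C5. O4 is now the carbonyl oxygen of C3, and C3 with its methyl group makes up an acetyl group on N6. The product is an imide, with the carbonyl carbons C3 and C5 both on N6. Every structure stays as optimised in the gas phase; a solvent model changes the energy alone; all barriers rest on electronic energies from B3LYP-D3(BJ)/def2-SVP; as its zero a barrier has the reactant at its lowest located minimum. This step has a barrier of 18.1 kcal/mol in a conductor-like polarizable continuum model of acetonitrile and one of 17.7 kcal/mol in the SMD (solvation model based on density) continuum model of acetonitrile, a shift of -0.4 kcal/mol with the change of model. Among the steps counted for the class, 155 in all, eight of ten shifts lie from -0.8 kcal/mol to -0.3 kcal/mol, around a median of -0.5 kcal/mol; this step is one of the counted; it lies within that span. When a further step of the class is taken up, to get the barrier in the SMD model of acetonitrile, take 0.5 kcal/mol off the one in the conductor-like model of acetonitrile, plus or minus 0.3 kcal/mol, the span's greatest distance from the median; the margin is as wide as the shift scatters in the class and says nothing of a model's accuracy; more than half of the median shift is margin here (0.3 kcal/mol of 0.5 kcal/mol): the direction carries to a further step, the size much less so. Taking this step as the case, 18.1 kcal/mol less 0.5 kcal/mol is 17.6 kcal/mol, and the calculation in the SMD model of acetonitrile has 17.7 kcal/mol, so that 0.1 kcal/mol lies between the two, inside the margin; the barrier in the conductor-like model of acetonitrile, left as it is, lies 0.4 kcal/mol from the value computed in the SMD model of acetonitrile.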